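What sits around the reacting atoms? Start with the 3-furyl member, drawn with its labels as `CC/[N:9]=[C:2](\C)[N:6](c1ccoc1)[C:8](C)=O`. N6 carries two groups besides C2: an acetyl group, joined through its carbonyl carbon C8, and the 3-furyl ring. C2 bears a methyl group and stands between the two nitrogens, with a single bond to N6 and a double bond to N9. N9 carries an ethyl group. No atom bears a formal charge as drawn.

What happens to these atoms? The reaction as drawn is `CC/[N:9]=[C:2](\C)[N:6](c1ccoc1)[C:8](C)=O>>CC[N:9](/[C:2](C)=[N:6]/c1ccoc1)[C:8](C)=O`. The acetyl group moves from N6 to N9, and C2 stays bonded to both nitrogens. C8-N9 forms and C8-N6 breaks. N6-C2 rises to a double bond and C2-N9 drops to a single bond. All four members share these bond changes.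

What differs from member to member? The group on N6 differs, and it sits directly on the atom that gives up C8. The other three reactants are `CC/[N:9]=[C:2](\C)[N:6](CC(=O)OC)[C:8](C)=O`, `CC/[N:9]=[C:2](\C)[N:6]([C:8](C)=O)C(C)C` and `CC/[N:9]=[C:2](\C)[N:6]([C:8](C)=O)c1ccco1`, with the (methoxycarbonyl)methyl, isopropyl and 2-furyl groups in that order. Two members place a five-membered ring on N6 through a ring carbon. In the 2-furyl member that carbon is bonded to the ring oxygen, and in the 3-furyl member one ring carbon lies between them. The other two members place a saturated carbon on N6. In the isopropyl member that carbon bears two methyl groups. In the (methoxycarbonyl)methyl member it is a methylene carbon joined to an ester group.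

Which group should give the lowest barrier? The forecaster reasoned that N6 would gather negative character as C8-N6 stretched. It reasoned that a group able to stabilize that charge would lower the barrier. The 2-furyl group should do this best, because its ring would spread the charge and its ring oxygen would pull electron density from close by. The 3-furyl group should come next, because its ring oxygen would sit further from N6. The (methoxycarbonyl)methyl group should stand above both, because it would withdraw through its bonds alone and offer no conjugation. The isopropyl group would make N6 the poorest leaving group of the four, and the forecaster expected the highest barrier there.

How high are the barriers in the calculation? For the energies, what follows is electronic energy at ωB97M-V/def2-TZVP on geometries from B3LYP-D3(BJ)/def2-SVP in the gas phase wherever nothing else is named, with each barrier counted from the reactant at its lowest located minimum. The blind forecast that the barriers would rise in the order the 2-furyl member, the 3-furyl member, the (methoxycarbonyl)methyl member and the isopropyl member does not hold: in rising order of the barrier in electronic energy above the reactant at its lowest located minimum at ωB97M-V/def2-TZVP//B3LYP-D3(BJ)/def2-SVP in the gas phase: the 2-furyl member, 27.8 kcal/mol, and the 3-furyl member, 27.9 kcal/mol, and the isopropyl member, 28.1 kcal/mol, about the same; the (methoxycarbonyl)methyl member, 31.0 kcal/mol. Between them the members cover a range of 3.2 kcal/mol between the lowest and the highest value of the barrier in electronic energy above the reactant at its lowest located minimum at ωB97M-V/def2-TZVP//B3LYP-D3(BJ)/def2-SVP in the gas phase in the series.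

Does the reaction energy go along with the barrier? In rising order of the reaction energy in electronic energy between the separate, relaxed molecules of the two sides at ωB97M-V/def2-TZVP//B3LYP-D3(BJ)/def2-SVP in the gas phase: the 2-furyl member, -4.0 kcal/mol, and the 3-furyl member, -4.0 kcal/mol, and the isopropyl member, -3.2 kcal/mol, about the same; the (methoxycarbonyl)methyl member, 0.1 kcal/mol.

Where does the transition state lie on the way from one nitrogen to the other? The charges are IAO charges and the bond orders are of Wiberg's kind, in the IAO basis, at B3LYP-D3(BJ)/def2-SVP. The transition state is central in all four members.

How far have the two bonds at C8 come in each member? Begin with the isopropyl group on N6. C8-N9 has covered 57% of the way to its product bond order at the transition state of the isopropyl member, and C8-N6 has covered 52% of the way to its product bond order. At the transition state of the isopropyl member, C8-N9 and C8-N6 are about equally far along. Turning to the 2-furyl member, C8-N9 has covered 44% of the way to its product bond order at the transition state of the 2-furyl member, and C8-N6 has covered 46% of the way to its product bond order. C8-N6 and C8-N9 are about equally far along at the transition state of the 2-furyl member. With the ester group on the methylene carbon, C8-N9 has covered 49% of the way to its product bond order at the transition state of the (methoxycarbonyl)methyl member, and C8-N6 has covered 45% of the way to its product bond order. For the 3-furyl ring, C8-N9 has covered 49% of the way to its product bond order at the transition state of the 3-furyl member, and C8-N6 has covered 47% of the way to its product bond order.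

What does the new bond measure at this point of the path? In rising order of the length of C8-N9 at the transition state: the isopropyl member, 1.67 Å; the (methoxycarbonyl)methyl member, 1.75 Å, and the 3-furyl member, 1.77 Å, about the same; the 2-furyl member, 1.81 Å.

What of the atom that hands over the acetyl group? In rising order of the charge on N6 at the transition state: the isopropyl member, -0.26 e, and the (methoxycarbonyl)methyl member, -0.25 e, and the 2-furyl member, -0.25 e, about the same; the 3-furyl member, -0.21 e.

The two atoms of the new bond come next. The 3-furyl member shows a charge of 0.45 e on C8 at the transition state of the 3-furyl member, beside a charge of -0.24 e on N9. The isopropyl member shows a charge of 0.45 e on C8 at the transition state of the isopropyl member, beside a charge of -0.23 e on N9.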